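`CO[Si](OC)(OC)[C:5](/[CH:6]=[CH:1]\[CH:7]=[CH2:8])=[CH2:2]>>CO[Si](OC)(OC)[C:5]1=[CH:6][CH:1]=[CH:7][CH2:8][CH2:2]1`

`OC[C:5](/[CH:6]=[CH:1]\[CH:7]=[CH2:8])=[CH2:2]>>OC[C:5]1=[CH:6][CH:1]=[CH:7][CH2:8][CH2:2]1`

Read from left to right, both reactions drawn here are of one class: each is a 6 pi electrocyclic ring closure.

The single change between the two structures is the group on C5: the trimethoxysilyl member carries a silicon atom bonded directly to C5 and bearing three methoxy groups, and the hydroxymethyl member carries a methylene carbon bonded directly to C5 and bearing a hydroxyl group. Apart from that group, each reactant is an open chain of six carbon atoms that runs C2, C5, C6, C1, C7, C8, with double bonds at C5-C2, C1-C6 and C8-C7. C2 and C8 are the two methylene ends of the chain. In both reactions the new bond C8-C2 forms between these ends, and no bond breaks. As drawn, C5-C2 drops to a single bond, C1-C6 drops to a single bond and C8-C7 drops to a single bond, while C6-C5 rises to a double bond and C7-C1 rises to a double bond. The varied group stands next to C2, one of the two atoms of the new bond, and C5 itself gains no new bond to a further atom. Each product is a cyclohexadiene, a six-membered carbon ring with two double bonds, and it keeps the varied group on a ring carbon of one of those double bonds.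

Electronic energy and the gas phase apply to every barrier here; either member's barrier starts from the reactant at its lowest located minimum; one set of geometries, from B3LYP-D3(BJ)/def2-SVP, serves both levels; a gap is called only where it is larger than 1.0 kcal/mol.

At M06-2X/def2-TZVP the barrier is 26.3 kcal/mol for the trimethoxysilyl member and 28.0 kcal/mol for the hydroxymethyl member; the gap is 1.7 kcal/mol, and the lower barrier is the trimethoxysilyl member's.

The trimethoxysilyl member's barrier stands at 26.5 kcal/mol and the hydroxymethyl member's at 27.8 kcal/mol at ωB97M-V/def2-TZVP; the trimethoxysilyl member's is the lower by 1.3 kcal/mol.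

The trimethoxysilyl member's barrier moves by +0.2 kcal/mol from M06-2X/def2-TZVP to ωB97M-V/def2-TZVP, the hydroxymethyl member's by -0.2 kcal/mol; the hydroxymethyl member's barrier less the trimethoxysilyl member's makes a gap of +1.7 kcal/mol before the change and of +1.3 kcal/mol after, a move of 0.4 kcal/mol.

Among 147 counted pairs that 98 reactions of the class form, the same change of level moves a barrier by 0.2 kcal/mol in the median and a pair's gap by 0.2 kcal/mol, sizes without sign; eight of ten gaps move by 0.4 kcal/mol or less; of the 77 pairs whose gap is called at M06-2X/def2-TZVP, the order at ωB97M-V/def2-TZVP is the same in 59, the reverse in none and too close to call in 18; this pair is one of those counted.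

With a further pair of the class in view, the gap at M06-2X/def2-TZVP carries over to ωB97M-V/def2-TZVP as it is, within 0.4 kcal/mol in eight cases of ten; a barrier by itself moves by 0.2 kcal/mol in the median, no further than a gap (0.2 kcal/mol); how true either level is lies outside these numbers.

The gap of this pair moves by 0.4 kcal/mol, which lies within the 0.4 kcal/mol that covers eight cases of ten; the trimethoxysilyl member has the lower barrier at M06-2X/def2-TZVP and at ωB97M-V/def2-TZVP alike: the order holds.

How often such an estimate holds was counted on some computed cases of the class; for further cases it may hold less often.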